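`CC(=O)c1ccc(/[N:1]=[CH:4]/[CH:2]=[N+:9]=[N-:8])cc1`

Let us begin at the board with what is drawn. N1 is the imine nitrogen. It carries a benzene ring, and the acetyl group stands on the ring carbon across from the one joined to N1. The double bond of N1 goes to C4. C4 bears one hydrogen and is joined to C2, which bears one hydrogen too. C2 also carries the diazo group: N9 is bonded to C2, and N8 stands at the terminus. N9 bears the formal positive charge and N8 the formal negative one. The labelled atoms make an open chain, running N1, C4, C2, N9, N8, with N1 and N8 at its two ends.

Here is the step on the board: `CC(=O)c1ccc(/[N:1]=[CH:4]/[CH:2]=[N+:9]=[N-:8])cc1>>CC(=O)c1ccc(-[n:1]2[cH:4][cH:2][n:9][n:8]2)cc1`. The step drawn here, read from left to right, is a ring closure of an alpha-diazoimine to a 1,2,3-triazole.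

The product holds a five-membered ring of three nitrogens and two carbons. N1-N8 forms and closes it. N1-C4 and C2-N9 drop to single bonds, and C4-C2 rises to a double bond. N1 keeps its benzene ring in the product, and C4 and C2 each keep their hydrogen.

Let us now put our terms on the board: what follows is electronic energy at B3LYP-D3(BJ)/def2-SVP in the gas phase wherever nothing else is named, with each barrier counted from the minimum at the reactant end of the path; by bond order is meant the Wiberg bond order in the IAO basis, by charge the IAO charge.

We follow N1 and N8 along the computed path. 26% into the stretch of the path in which the bonds change, the electronic energy at B3LYP-D3(BJ)/def2-SVP in the gas phase stands at 7.4 kcal/mol above the minimum at the reactant end of the path; N1-N8 is 2.34 Å long (bond order 0.27).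

Where does the transition state lie? The transition state lies at 32% of the stretch of the path in which the bonds change. Judged by how far the bond change has come at the transition state, 21% (under 40% early, over 60% late), the transition state is early; the per cent of the stretch says where it lies on the way, which is another measure.

How high is the barrier? The calculation finds a barrier in electronic energy above the minimum at the reactant end of the path at B3LYP-D3(BJ)/def2-SVP in the gas phase that comes to 7.5 kcal/mol, and beside it stands a barrier in electronic energy above the minimum at the reactant end of the path at ωB97M-V/def2-TZVP//B3LYP-D3(BJ)/def2-SVP in the gas phase that comes to 9.8 kcal/mol. Along the path the bonds change in one stage.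

At what point does N1-N8 reach the middle of its change? N1-N8 reaches half of its change at 63% of the stretch of the path in which the bonds change.

We go back to N1 and N8 on the computed path. 75% into the stretch of the path in which the bonds change, the electronic energy at B3LYP-D3(BJ)/def2-SVP in the gas phase stands at 1.6 kcal/mol above the minimum at the reactant end of the path; N1-N8 is 1.74 Å long (bond order 0.80). The point at 75% of that stretch is not the path's end: its energy stands 18.8 kcal/mol above the minimum at the product end of the path. For the step as drawn, the calculation gives a reaction energy in electronic energy between the minima at the two ends of the path at B3LYP-D3(BJ)/def2-SVP in the gas phase that comes to -17.2 kcal/mol.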